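`C=C[CH:6](C)[NH:7][CH:4](O)[CH2:5]C`

A hydroxyl group and an ethyl group, whose methylene end is C5, sit on C4, and a vinyl group, a methyl group and the hydrogen H6 sit on C6, in the step `C=C[CH:6](C)[NH:7][CH:4](O)[CH2:5]C>>C=C/[C:6](C)=[NH+:7]\[CH-:4]O.C[CH3:5]`. This step is classed by the bonds that change in it: a carbon-hydrogen bond forms, a carbon-carbon bond breaks, a carbon-hydrogen bond breaks and a carbon-nitrogen single bond becomes a double bond; the other members are steps that start from one molecule, taken from two public data sets and computed anew, that share this pattern. For the class it counts which bonds change and which of them share an atom, nothing else in the molecule; no member has more than 10 non-hydrogen atoms.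

What is the starting molecule? `C=C[CH:6](C)[NH:7][CH:4](O)[CH2:5]C` is an open-chain secondary amine. N7 bears one hydrogen and links C6 to C4. C6 is a branched carbon with four different neighbours: the vinyl group, the methyl group, H6 and N7. C4 also has four different neighbours: its own hydrogen, the oxygen of the hydroxyl group, C5 and N7. C5 carries two hydrogens and a terminal methyl group.

Which bonds are touched? Two bonds break and one forms. C6-H6 breaks, and C4-C5 breaks, which parts the ethyl group from C4. C5-H6 forms, so H6 ends up on the carbon that has lost its link to C4.

What comes out? One molecule gives two. The ethyl group with the former H6 on C5 is ethane, `CC`. The other molecule, `C=C/[C:6](C)=[NH+:7]\[CH-:4]O`, is neutral overall and is drawn with two formal charges. C6 is now doubly bonded to N7, which bears the positive charge, and C4 bears the negative charge.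

Measured from the minimum at the reactant end of the path, the two barriers share one level, B3LYP-D3(BJ)/def2-SVP, which also gave geometries and harmonic frequencies; the gas counts as ideal, 1 atm, 298.15 K; in this class one molecule passes through the saddle point. Three terms lead from the electronic barrier to the free energy of activation: zero-point energy, thermal enthalpy, and minus the temperature times the entropy, each as a change. A correction of -5.7 kcal/mol leads from this step's barrier of 72.8 kcal/mol in electronic energy to 67.1 kcal/mol in free energy. A lone molecule gives up neither its translation nor much of its rotation on the way up, so the entropy term stays small: -0.5 kcal/mol. 69 of this class's steps give a median correction of -6.3 kcal/mol; their middle four fifths span -7.3 kcal/mol to -4.1 kcal/mol; the step told here lies inside that range. With 6.3 kcal/mol taken off, the electronic barrier met the barrier in free energy within 2.2 kcal/mol in at least four of five counted steps; the same serves for a further step of the class. For this step the median correction gives 66.5 kcal/mol, the computed barrier 67.1 kcal/mol: a gap of 0.6 kcal/mol, inside the margin.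

How often such an estimate holds was counted on some computed cases of the class; for further cases it may hold less often.

With the geometries unchanged, a better level, ωB97M-V/def2-TZVP, gives this step an electronic barrier of 82.5 kcal/mol.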